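A: On seeing `CC(C)C[C:7]1([Se@:8](C)=[O:4])CC[CH2:6]1>>CC(C)C[C:7]1=[CH:6]CC1.C[Se:8][OH:4]`, the forecaster thought that O4 would take H6 from C6 while C7-Se8 would break in one single motion. As drawn, from left to right, this step is a selenoxide syn elimination.

B: What can anyone read off the drawing?

A: The reactant holds a ring of four carbon atoms. C7 carries the isobutyl group, the selenium Se8 and two ring bonds. Se8 bears a methyl group and the oxygen O4, and C6 holds H6. Three drawn changes define the step: H6-O4 forms, H6-C6 breaks and C7-Se8 breaks. On the product side, C6-C7 rises to a double bond and Se8-O4 drops to a single bond.

B: What did the forecaster make of the barrier?

A: It reasoned that the elimination would be easy by nature. The forecaster argued that the selenium-oxygen unit would be strongly polarised and the oxygen basic. It expected a weak carbon-selenium bond at a carbon as substituted as C7. The forecaster assumed that the ring would hold H6 near the selenium group at low cost.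

B: Was anything expected to work against all that?

A: The forecaster reasoned that a double bond in a four-membered ring would raise the product side and push the barrier up. It judged that the barrier should come from a balance of these two influences.

B: And the transition state?

A: The forecaster pictured C7-Se8 stretched beyond its normal length but short of broken. It expected H6-C6 to be moderately elongated with H6 on its way to O4. The forecaster concluded that the two bonds would loosen in rough synchrony and that the transition state should be central.

B: Then to the calculation. What happens to the bond from carbon to the migrating hydrogen?

A: The optimised structures have an H6-C6 distance of 1.10 Å at the reactant end of the path and an H6-C6 distance of 1.30 Å at the transition state. The forecast of 1.35 Å for H6-C6 is 0.05 Å longer than the calculated value and counts as a hit.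

B: And the bond to selenium?

A: Here the calculation pairs a C7-Se8 distance of 2.05 Å at the reactant end of the path with a C7-Se8 distance of 2.60 Å at the transition state. The forecast of 2.35 Å for C7-Se8 is 0.25 Å shorter than the calculated value.

B: Where does the hydrogen stand relative to oxygen?

A: The saddle point has an H6-O4 distance of 1.31 Å, and the product side has an H6-O4 distance of 0.98 Å at the product end of the path.

B: How high is the climb to that saddle point?

A: Here the level is ωB97M-V/def2-TZVP//B3LYP-D3(BJ)/def2-SVP in the gas phase, energies are told in electronic energy and a barrier is measured from the minimum at the reactant end of the path, save where something else is named. The climb comes out as a barrier of 24.9 kcal/mol in electronic energy above the minimum at the reactant end of the path at ωB97M-V/def2-TZVP//B3LYP-D3(BJ)/def2-SVP in the gas phase. The blind forecast of 21.0 kcal/mol for the barrier in electronic energy above the minimum at the reactant end of the path at ωB97M-V/def2-TZVP//B3LYP-D3(BJ)/def2-SVP in the gas phase lies 3.9 kcal/mol under the calculated value.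

B: And the balance of the whole step?

A: For the two ends, the calculation gives a reaction energy that comes to -5.3 kcal/mol in electronic energy between the minima at the two ends of the path at ωB97M-V/def2-TZVP//B3LYP-D3(BJ)/def2-SVP in the gas phase.

B: Now the electronic side of the saddle point. What is there to go on?

A: The bond orders are of Wiberg's kind, in the IAO basis and the charges are IAO charges, at B3LYP-D3(BJ)/def2-SVP. The two bonds to hydrogen stand at H6-C6 with a bond order of 0.52 at the transition state and H6-O4 with a bond order of 0.38. The other two are C7-Se8 with a bond order of 0.38 and C6-C7 with a bond order of 1.28.

B: Where does the charge go?

A: On selenium we have a charge of 1.04 e on Se8 at the reactant end of the path and a charge of 0.65 e on Se8 at the transition state. On oxygen we have a charge of -0.87 e on O4 at the reactant end of the path and a charge of -0.72 e on O4 at the transition state. The carbon that carries selenium has a charge of -0.10 e on C7 at the reactant end of the path and a charge of 0.05 e on C7 at the transition state.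

B: Do the two bonds to hydrogen move as one?

A: Along the path H6-C6 and H6-O4 change together, and at the transition state, H6-C6 and H6-O4 are about equally far along.

B: And the path as a whole, how far has each bond come at the top?

A: The path runs in one stage. H6-C6 has covered 46% of the way to its product bond order at the transition state, and H6-O4 has covered 44% of the way to its product bond order. C7-Se8 has covered 52% of the way to its product bond order. The three forming and breaking bonds have made 47% of their change in bond order on average. The blind forecast that the transition state would be central holds: the transition state is central.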